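The forecaster could see the structures of the step, the bonds that change, the level and the medium, and it could see no number of the calculation. The step as drawn is `COc1cc[n:3]cc1.C=CC[CH2:2][Br:5]>>C=CC[CH2:2][n+:3]1ccc(OC)cc1.[Br-:5]`. The step drawn here, read from left to right, is a Menshutkin-type alkylation of an azine at nitrogen by an alkyl halide. Partner A is `COc1cc[n:3]cc1`, which bears N3, and partner B is `C=CC[CH2:2][Br:5]`, which bears C2 and Br5.

Partner A has a six-membered ring with one nitrogen atom. That nitrogen is N3, and a methoxy group sits on the ring carbon opposite it. In partner B, C2 is a methylene carbon that bears Br5, and a second methylene group joins C2 to a terminal carbon-carbon double bond. N3-C2 forms and C2-Br5 breaks. In the drawn product, N3 carries a formal positive charge and Br5 stands apart as bromide.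

The forecaster reasoned that N3 would attack C2 from the side opposite Br5. It pictured the methylene carbon passing through a trigonal arrangement between the two. The forecaster argued that the methoxy group should push electron density through the ring onto N3, and that this should make N3 a better nucleophile than the nitrogen of a ring lacking that group. That gain should lower the barrier. The forecaster judged that the double bond could not conjugate with C2, so it should offer no acceleration. It thought that bromide would be a good leaving group. The forecaster also reasoned that the medium would stabilise the partly charged transition state. These considerations were expected to lead to one figure for the barrier in electronic energy above the separated molecules. For the geometry, the forecaster expected C2-Br5 to be stretched beyond its normal length at the transition state. The forecaster expected N3-C2 to be still longer there than in the product. From these two distances, the forecaster concluded that the transition state would be central.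

Now for the calculation. The level is ωB97M-V/def2-TZVP//B3LYP-D3(BJ)/ma-def2-SVP (with p functions on hydrogen) in a conductor-like polarizable continuum model of acetonitrile and the energies are given in electronic energy, unless something else is named; a barrier is counted from the separated molecules; the geometries were optimised in that medium too. The frontier orbitals of the two partners come next. Partner A contributes the HOMO of partner A at -7.1 eV at B3LYP-D3(BJ)/ma-def2-SVP (with p functions on hydrogen) and the LUMO of partner A at -0.9 eV at B3LYP-D3(BJ)/ma-def2-SVP (with p functions on hydrogen). Partner B contributes the HOMO of partner B at -7.4 eV at B3LYP-D3(BJ)/ma-def2-SVP (with p functions on hydrogen) and the LUMO of partner B at -0.6 eV at B3LYP-D3(BJ)/ma-def2-SVP (with p functions on hydrogen). The gap from the HOMO of partner A to the LUMO of partner B at B3LYP-D3(BJ)/ma-def2-SVP (with p functions on hydrogen), 6.5 eV, and the gap from the HOMO of partner B to the LUMO of partner A at B3LYP-D3(BJ)/ma-def2-SVP (with p functions on hydrogen), 6.5 eV, are about the same. As for the course of the step, the path has a single stage. Between the two sides of the equation lies a reaction energy of -21.7 kcal/mol in electronic energy between the separate, relaxed molecules of the two sides at ωB97M-V/def2-TZVP//B3LYP-D3(BJ)/ma-def2-SVP (with p functions on hydrogen) in a conductor-like polarizable continuum model of acetonitrile.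

How high is the barrier on the way there? The calculation arrives at a barrier in electronic energy above the separated molecules at ωB97M-V/def2-TZVP//B3LYP-D3(BJ)/ma-def2-SVP (with p functions on hydrogen) in a conductor-like polarizable continuum model of acetonitrile that comes to 15.9 kcal/mol. The blind forecast of 20.0 kcal/mol for the barrier in electronic energy above the separated molecules at ωB97M-V/def2-TZVP//B3LYP-D3(BJ)/ma-def2-SVP (with p functions on hydrogen) in a conductor-like polarizable continuum model of acetonitrile lies 4.1 kcal/mol over the calculated value.

The geometry comes next, beginning with the bond that breaks. Partner B enters with C2-Br5 measuring 2.00 Å at the reactant end of the path, and the path continues to C2-Br5 measuring 2.45 Å at the transition state. The forecast of 2.45 Å for C2-Br5 is exactly the calculated value and counts as a hit. The new bond has as its reference N3-C2 measuring 1.48 Å at the product end of the path, and the optimised saddle structure places beside it N3-C2 measuring 2.25 Å at the transition state. The forecast of 2.10 Å for N3-C2 is 0.15 Å shorter than the calculated value and counts as a hit.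

What remains is the electronic character of that structure. Bond orders are Wiberg bond orders in the IAO basis and charges are IAO charges, at B3LYP-D3(BJ)/ma-def2-SVP (with p functions on hydrogen). The leaving atom carries -0.15 e on Br5 at the reactant end of the path, and the path takes it to -0.59 e on Br5 at the transition state. Between the partners, partner A has given up 0.22 e of charge at the transition state, and partner B has taken up 0.22 e of charge at the transition state.

How far have the two bonds come? The computed structure has N3-C2 with a bond order of 0.27 at the transition state and C2-Br5 with a bond order of 0.52. On the scale from reactants to products, N3-C2 stands at 28% of its change in bond order, and C2-Br5 stands at 45% of its change in bond order. The two forming and breaking bonds have made 37% of their change in bond order on average, and the two bonds are related by a synchronicity of 0.77 at the transition state. The blind forecast that the transition state would be central does not hold: the transition state is early.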